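Look at the atoms that will react, and at what sits on them, in `[H]/N=C(N)\[CH:6]=[O+:2]\[CH-:7]C.O[CH3:4]>>[H]/N=C(/N)[CH2:6][O:2][CH:7](C)[CH2:4]O`. C6 carries a carbon that bears an amino group and an imine nitrogen, and C6 is double-bonded to O2, which has the formal positive charge. O2 is also joined to C7, and C7 has the formal negative charge and a methyl group. Now the partner, methanol. Its carbon is C4, which holds the hydroxyl group and three hydrogens, one of them named H4.

What has to change? Compare the two sides. C7-C4 forms, C6-H4 forms and C4-H4 breaks, all in the same step. So H4 passes from C4 to C6, and the drawn product has O2 as an ether oxygen between C6 and C7.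

Where does the geometry come from? The saddle point and the minima on both sides were optimised at B3LYP-D3(BJ)/def2-SVP, and each other level you meet here is a single point on those geometries. That leaves you two questions. How high is the barrier, and how far does its number differ from level to level?

From here on, energies are given in electronic energy at B3LYP-D3(BJ)/def2-SVP in the gas phase, unless something else is named, and a barrier is counted from the separated molecules. Take the shifts now, and begin with the level whose name stands nearest to the geometry's own. Going from B3LYP-D3(BJ)/def2-SVP to B3LYP/def2-SVP//B3LYP-D3(BJ)/def2-SVP, in electronic energy in the gas phase, raises the barrier, counted from the separated molecules, by 6.4 kcal/mol. Then comes the level with another functional and another basis set: going from B3LYP-D3(BJ)/def2-SVP to ωB97M-V/def2-TZVP//B3LYP-D3(BJ)/def2-SVP, in electronic energy in the gas phase, raises the barrier, counted from the separated molecules, by 1.4 kcal/mol.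

And the barriers themselves, level by level? On the geometries optimised at B3LYP-D3(BJ)/def2-SVP, the saddle point's and those of the minima on both sides, the barrier in electronic energy above the separated molecules in the gas phase comes to 19.6 kcal/mol at B3LYP-D3(BJ)/def2-SVP, 26.0 kcal/mol at B3LYP/def2-SVP and 21.0 kcal/mol at ωB97M-V/def2-TZVP.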